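The question is how high the barrier of the step `COC(=O)[N-:1][N+:6](C)=[CH2:3].OC[C:9]#[CH:2]>>COC(=O)[N:1]1[N:6](C)[CH2:3][CH:2]=[C:9]1CO` stands, how long its two forming bonds are at the transition state, and what that transition state looks like.

The forecaster pictured a dipole running from the anionic nitrogen N1 through the cationic nitrogen N6 to the methylene carbon C3, and it expected that dipole to add across the triple bond of the second molecule. As drawn, from left to right, this step is a 1,3-dipolar cycloaddition of an azomethine imine to an alkyne. Partner A is `[CH2:3]=[N+:6](C)[N-:1]C(=O)OC`, which bears N1, C3 and N6, and partner B is `[CH:2]#[C:9]CO`, which bears C2 and C9. The ester group stands on N1 and a methyl group stands on N6. In partner B the hydroxymethyl group stands on C9, and C2 is the terminal carbon. The product as drawn holds a five-membered ring. C3-C2 and N1-C9 are the two bonds that form, and C3-N6 drops to a single bond. C2-C9 is drawn as a double bond in the product.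

The forecaster reasoned that the ester group would draw density away from N1 and leave that end a weaker nucleophile. It reasoned that C3 would remain the electrophilic end of the dipole. In the forecaster's view C2 would be the more exposed end of the alkyne and would reach toward C3 first. The forecaster concluded that C3-C2 would be the tighter partial bond at the transition state, and that N1-C9 would stay the looser one.

The forecaster judged that an alkyne would be a poorer partner than an alkene because its pi orbitals would be tighter. It reasoned that the ester group would also damp the nucleophilic end of the dipole. The forecaster assumed that ordering the two fragments into a cyclic geometry would cost entropy, and it concluded that the barrier would carry these penalties. The forecaster pictured both forming bonds still beyond single-bond length with orbital overlap already present, and it concluded that the transition state would be central.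

The calculation locates a saddle point with a single imaginary frequency of 314i cm-1. The path has a single stage. Its geometry comes next, beginning with the carbon-carbon contact. The optimised structure has C3-C2 measuring 2.27 Å at the transition state; the forecast of 2.20 Å for C3-C2 proved 0.07 Å too short, which counts as a hit. At the nitrogen-carbon contact the same structure has N1-C9 measuring 2.40 Å. The forecast of 2.45 Å for N1-C9 proved 0.05 Å too long, which counts as a hit. The ring of the product has C3-C2 measuring 1.51 Å at the product end of the path and N1-C9 measuring 1.42 Å.

The energies come next. Here the level is ωB97M-V/def2-TZVP//B3LYP-D3(BJ)/def2-SVP in the gas phase, energies are told in free energy (low modes after Grimme, 1 atm) and a barrier is measured from the complex of the two partners, save where something else is named. Bringing the partners into their saddle-point shapes has a price: the electronic distortion energy of partner A at B3LYP-D3(BJ)/def2-SVP in the gas phase, 12.6 kcal/mol, is larger than that of partner B, 8.2 kcal/mol. On the other side of the ledger stands an electronic interaction energy of -25.2 kcal/mol between the two distorted partners at the transition state at B3LYP-D3(BJ)/def2-SVP in the gas phase. For the orbitals of the two partners, the gap from the HOMO of partner A to the LUMO of partner B at B3LYP-D3(BJ)/def2-SVP, 6.5 eV, is larger than the gap from the HOMO of partner B to the LUMO of partner A at B3LYP-D3(BJ)/def2-SVP, 5.7 eV. The step as a whole comes with a reaction energy of -59.9 kcal/mol in free energy (low modes after Grimme, 1 atm) between the minima at the two ends of the path at ωB97M-V/def2-TZVP//B3LYP-D3(BJ)/def2-SVP in the gas phase. For the climb itself, level after level on the same structures (the saddle point and the minima on both sides, from B3LYP-D3(BJ)/def2-SVP), the barrier in free energy (low modes after Grimme, 1 atm) above the complex of the two partners in the gas phase reads 7.2 kcal/mol at B3LYP-D3(BJ)/def2-SVP, 8.3 kcal/mol at B3LYP/6-31G(d), 6.6 kcal/mol at B3LYP-D3(BJ)/6-31G(d), 9.2 kcal/mol at B3LYP-D3(BJ)/def2-TZVP and 9.9 kcal/mol at ωB97M-V/def2-TZVP. The blind forecast of 21.0 kcal/mol for the barrier in free energy (low modes after Grimme, 1 atm) above the complex of the two partners at ωB97M-V/def2-TZVP//B3LYP-D3(BJ)/def2-SVP in the gas phase proved 11.1 kcal/mol too high.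

The look of the transition state remains. The charges are IAO charges and the bond orders are of Wiberg's kind, in the IAO basis, at B3LYP-D3(BJ)/def2-SVP. For the two forming bonds, the saddle point has C3-C2 with a bond order of 0.28 at the transition state and N1-C9 with a bond order of 0.18. For the drawn double bond of partner A and the drawn triple bond of partner B, it has C3-N6 with a bond order of 1.46 and C2-C9 with a bond order of 2.58. The two forming bonds have made 22% of their change in bond order on average. The blind forecast that the transition state would be central does not hold: this is an early transition state.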